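Two bonds have to be made in `CC/[CH:3]=[N+:9](/C)[CH2-:4].C/[CH:1]=[CH:7]\C(F)(F)F>>CC[C@@H:3]1[N:9](C)[CH2:4][C@@H:7](C(F)(F)F)[C@H:1]1C`: C3-C1 and C4-C7. C3-N9 and C1-C7 each drop to a single bond, and the product is a five-membered ring holding C3, N9, C4, C7 and C1.

Now make one change. The alkene in that drawing, `C/[CH:1]=[CH:7]\C(F)(F)F`, carries a trifluoromethyl group on C7. Swap that group for a trifluoromethoxy group and you have `C/[CH:1]=[CH:7]\OC(F)(F)F`, while the other reactant, `[CH2-]/[N+](C)=C\CC`, stays as it is. Where does the change sit? Right on C7, an atom that gains a bond. So what do you want to ask? How high is the barrier in each member? How does each new bond stand at the transition state? Where does each member end?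

Take the barrier. Unless something else is named, an energy here is an electronic energy at ωB97M-V/def2-TZVP on geometries from B3LYP-D3(BJ)/def2-SVP in the gas phase and a barrier is counted from the separated molecules. In the calculation, from the trifluoromethoxy member to the trifluoromethyl member the barrier in electronic energy above the separated molecules at ωB97M-V/def2-TZVP//B3LYP-D3(BJ)/def2-SVP in the gas phase goes down by 5.5 kcal/mol, from 2.9 kcal/mol to -2.6 kcal/mol.

Now the transition states, one bond at a time. Which bond do you look at to begin with? C4-C7 is the bond that closes on the changed atom. The optimised structures have it that C4-C7 at the transition state of the trifluoromethyl member, 2.61 Å, is longer than that bond at the transition state of the trifluoromethoxy member, 2.45 Å. And C3-C1, the bond that closes on the methyl-bearing carbon? C3-C1 at the transition state of the trifluoromethyl member, 2.47 Å, is shorter than C4-C7, 2.61 Å, while C3-C1 at the transition state of the trifluoromethoxy member, 2.44 Å, and C4-C7, 2.45 Å, are about the same.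

How far has each bond come? Bond orders are Wiberg bond orders in the IAO basis, at B3LYP-D3(BJ)/def2-SVP. For C4-C7, the share of its change in bond order that C4-C7 has made at the transition state of the trifluoromethyl member, 15%, is smaller than that at the transition state of the trifluoromethoxy member, 24%. For C3-C1, the share of its change in bond order that C3-C1 has made at the transition state of the trifluoromethyl member, 19%, is smaller than that at the transition state of the trifluoromethoxy member, 25%. Does either member put one bond in front? C3-C1 and C4-C7 are about equally far along at the transition state of the trifluoromethyl member, and at the transition state of the trifluoromethoxy member, C3-C1 and C4-C7 are about equally far along. And where do these saddle points lie on the path? The transition state is early in both members.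

Where does each member end? In the calculation, the reaction energy in electronic energy between the separate, relaxed molecules of the two sides at ωB97M-V/def2-TZVP//B3LYP-D3(BJ)/def2-SVP in the gas phase for the trifluoromethyl member, -74.1 kcal/mol, is lower than that for the trifluoromethoxy member, -72.8 kcal/mol.

How does the barrier go with the C4-C7 distance at the transition state?

In this pair the lower barrier in electronic energy above the separated molecules at ωB97M-V/def2-TZVP//B3LYP-D3(BJ)/def2-SVP in the gas phase goes with the longer C4-C7 distance at the transition state.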